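`C=[C:5](C)[C:9](=O)/[N:1]=[CH:2]\[NH2:8]`

C5 carries a methyl group and a methylene end, and it is joined to the carbonyl carbon C9. C9 also holds the carbonyl oxygen and is bonded to N1. N1 is doubly bonded to C2, and C2 bears one hydrogen and the amino nitrogen N8. The step as drawn is `C=[C:5](C)[C:9](=O)/[N:1]=[CH:2]\[NH2:8]>>C=[C:5](C)[C@@H:2]([N:1]=[C:9]=O)[NH2:8]`.

Reading across the arrow, C5 has changed its neighbour, and its methyl group and methylene end have stayed on it. C5-C2 forms and C9-C5 breaks. C9-N1 rises to a double bond, and C2-N1 drops to a single bond. N1 now belongs to an isocyanate group, and C2 carries four different groups: hydrogen, the amino group, the isocyanate group and the alkenyl group that arrived from C9.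

The saddle point and the minima on both sides were optimised at B3LYP-D3(BJ)/def2-SVP. At this saddle point four of the five labelled atoms form a ring, and a bond that changes only in its computed order lies outside it. The drawn structures give no height for such a saddle point, and two questions stay open. What does a change of level do to the barrier, and what is the barrier at each level?

Take the change of level. What follows is electronic energy at B3LYP-D3(BJ)/def2-SVP in the gas phase wherever nothing else is named, with each barrier counted from the minimum at the reactant end of the path. Two further levels enter as single points on the optimised structures. Set against B3LYP-D3(BJ)/def2-SVP, M06-2X/def2-TZVP//B3LYP-D3(BJ)/def2-SVP moves the barrier, counted from the minimum at the reactant end of the path, by 0.2 kcal/mol, which counts as about the same, both in electronic energy in the gas phase. The second single point uses the same three structures. Set against B3LYP-D3(BJ)/def2-SVP, ωB97M-V/def2-TZVP//B3LYP-D3(BJ)/def2-SVP moves the barrier, counted from the minimum at the reactant end of the path, by 0.6 kcal/mol, which counts as about the same, both in electronic energy in the gas phase.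

How high is the barrier itself at each of these levels? In the calculation, the barrier in electronic energy above the minimum at the reactant end of the path in the gas phase, always with the saddle point and the minima on both sides as optimised at B3LYP-D3(BJ)/def2-SVP, comes to 69.3 kcal/mol at B3LYP-D3(BJ)/def2-SVP, 69.0 kcal/mol at M06-2X/def2-TZVP and 68.6 kcal/mol at ωB97M-V/def2-TZVP.

With C5 bonded to C2 and the isocyanate group in place, what energy separates the minima of product and reactant? The geometry's own level comes with a reaction energy in electronic energy between the minima at the two ends of the path at B3LYP-D3(BJ)/def2-SVP in the gas phase that comes to 11.3 kcal/mol. The next single point brings a reaction energy in electronic energy between the minima at the two ends of the path at M06-2X/def2-TZVP//B3LYP-D3(BJ)/def2-SVP in the gas phase that comes to 7.9 kcal/mol. The remaining one brings a reaction energy in electronic energy between the minima at the two ends of the path at ωB97M-V/def2-TZVP//B3LYP-D3(BJ)/def2-SVP in the gas phase that comes to 8.6 kcal/mol.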